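`C[C:3]1=[C:6](C)[C@H:1](F)[C:5]1=O`

A: When C5-C1 breaks in `C[C:3]1=[C:6](C)[C@H:1](F)[C:5]1=O`, how high is the barrier to the Z-alkene, and how high is the barrier to the E-alkene?

B: Start with what is drawn. Which atoms make up the ring, and what does each one carry?

A: The ring has four atoms: C1, C5, C3 and C6. C1 bears the fluorine and a hydrogen, C5 bears the carbonyl oxygen, and C3 and C6 bear one methyl group each. A double bond joins C3 and C6.

B: And which bonds have to change when the ring opens?

A: One bond breaks, C5-C1, and none forms. C5-C3 rises to a double bond, C6-C1 rises to a double bond, and C3-C6 drops to a single bond. The ring is gone at the end. C5 keeps its oxygen and is bonded to C3 as its one carbon neighbour, while C1 stands at the end of the chain with its fluorine and hydrogen.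

B: Write out the two paths.

A: The Z-alkene path reads `C[C:3]1=[C:6](C)[C@H:1](F)[C:5]1=O>>C[C:3](/[C:6](C)=[CH:1]\F)=[C:5]=O`. The E-alkene path reads `C[C:3]1=[C:6](C)[C@@H:1](F)[C:5]1=O>>C[C:3](/[C:6](C)=[CH:1]/F)=[C:5]=O`, and it starts from `C[C:3]1=[C:6](C)[C@@H:1](F)[C:5]1=O`, the same ring with C1 drawn in the opposite sense. The two drawn rings are mirror images, and either enantiomer can take either path. The same bonds change on both paths, and the products differ as Z-alkene and E-alkene at C6-C1.

B: So what stays open is the energy of each product, the state of each saddle point and the height of each barrier. What convention do the energies follow?

A: For the energies below, barriers are counted from the reactant at its lowest located minimum; unless something else is named they are given in electronic energy, in the gas phase, at ωB97M-V/def2-TZVP//B3LYP-D3(BJ)/def2-SVP.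

B: Take the two ends of each path. How do the open chains compare with the ring?

A: The reaction energy in electronic energy between the separate, relaxed molecules of the two sides at ωB97M-V/def2-TZVP//B3LYP-D3(BJ)/def2-SVP in the gas phase on the Z-alkene path, 5.9 kcal/mol, and that on the E-alkene path, 6.8 kcal/mol, are about the same.

B: Now the saddle points. How far has C5-C1 gone on each path, and what is the charge on C1?

A: The charges are IAO charges and the bond orders are of Wiberg's kind, in the IAO basis, at B3LYP-D3(BJ)/def2-SVP. At these saddle points, the two paths are about the same in the share of its change in bond order that C5-C1 has made and the charge on C1, all at the transition state.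

B: And C5, the carbonyl carbon at the breaking bond?

A: The calculation has C5 with a charge of 0.38 e at the Z-alkene transition state and C5 with a charge of 0.36 e at the E-alkene transition state.

B: Then the opening question. How high is each barrier?

A: From the Z-alkene path to the E-alkene path the barrier in electronic energy above the reactant at its lowest located minimum at ωB97M-V/def2-TZVP//B3LYP-D3(BJ)/def2-SVP in the gas phase goes down by 11.4 kcal/mol, from 40.4 kcal/mol to 29.0 kcal/mol.

B: And the verdict between the two?

A: The E-alkene path is favoured over the Z-alkene path, of the paths computed.

B: What does the method behind the geometries give for the same two saddle points?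

A: There, the barrier in electronic energy above the reactant at its lowest located minimum at B3LYP-D3(BJ)/def2-SVP in the gas phase on the Z-alkene path, 36.7 kcal/mol, is higher than that on the E-alkene path, 25.0 kcal/mol.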